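The chloro member is `O=[C:5]=[CH:1]Cl.COC(OC)[CH:7]=[O:3]>>COC(OC)[C@H:7]1[C@H:1](Cl)[C:5](=O)[O:3]1`, and the fluoro member is `O=[C:5]=[CH:1]F.COC(OC)[CH:7]=[O:3]>>COC(OC)[C@@H:7]1[C@@H:1](F)[C:5](=O)[O:3]1`. The two reactions shown share their class: either one, taken from left to right as drawn, is a [2+2] cycloaddition of a ketene with a carbonyl compound to a beta-lactone.

The chloro member has a chlorine atom where the fluoro member has a fluorine atom. On the left-hand side of each reaction stand two separate molecules. One is a ketene, with C1 doubly bonded to C5 and an oxygen on C5; C1 holds one hydrogen and the halogen. The other is an aldehyde, with C7 doubly bonded to O3, and C7 carrying a carbon that bears two methoxy groups. On the right-hand side stands a single molecule, and it holds a four-membered ring. That ring runs C7, C1, C5, O3 and back to C7. The bond changes are the same in both reactions. C1-C7 is a new bond, joining the ketene carbon that holds the halogen to the aldehyde carbon. C5-O3 is a new bond as well, joining the other ketene carbon to the aldehyde oxygen. C1-C5 drops to a single bond, and C7-O3 drops to a single bond. The halogen sits on C1 on both sides, directly on an atom whose bonds change, and on the right-hand side that atom is a ring carbon.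

Either member's reaction energy is a difference between the separate, relaxed molecules of the two sides: right-hand side less left-hand side; which member has the lower, that is the more negative, reaction energy is said only for differences above 1.0 kcal/mol; at neither level is a structure relaxed again: reactants and products stand as optimised at B3LYP-D3(BJ)/def2-SVP; what is compared throughout is the electronic reaction energy in the gas phase. The chloro member has a reaction energy of -43.0 kcal/mol at B3LYP-D3(BJ)/def2-SVP, the fluoro member one of -48.6 kcal/mol; the two differ by 5.6 kcal/mol, with the fluoro member the lower. At ωB97M-V/def2-TZVP, -42.6 kcal/mol is computed as the reaction energy of the chloro member, -49.1 kcal/mol as that of the fluoro member; the fluoro member's reaction energy is the lower of the two, by 6.5 kcal/mol. The fluoro member's reaction energy less the chloro member's equals the energy of an exchange on paper, in which the fluoro member's reaction runs forwards and the chloro member's backwards. The chloro member's reaction energy shifts by +0.4 kcal/mol between B3LYP-D3(BJ)/def2-SVP and ωB97M-V/def2-TZVP; the fluoro member's shifts by -0.5 kcal/mol; that takes the difference from -5.6 kcal/mol to -6.5 kcal/mol: a change of 0.9 kcal/mol. For this class the count runs over 461 pairs, which draw on 357 reactions: the median sizes are 0.8 kcal/mol for the shift of a reaction energy and 0.4 kcal/mol for the change of a difference; in eight pairs out of ten the change stays at 0.9 kcal/mol or less; of 393 pairs with a lower member at B3LYP-D3(BJ)/def2-SVP, that member is still the lower at ωB97M-V/def2-TZVP in 382, the other one in none, and the call is too close in 11; this pair is part of that count. Looking ahead to the next pair of this class, no correction is applied: the difference at B3LYP-D3(BJ)/def2-SVP is taken over at ωB97M-V/def2-TZVP, and eight times out of ten that misses by 0.9 kcal/mol or less; in 382 of the 393 ranked pairs the lower member stays the same; for a single reaction energy the median shift is 0.8 kcal/mol, two times the difference's 0.4 kcal/mol or more; agreement between the two settings is counted; the accuracy of either level is a separate matter. Carried over unchanged, this pair's difference would be off by 0.9 kcal/mol, within the 0.9 kcal/mol allowed; and the fluoro member keeps the lower reaction energy from B3LYP-D3(BJ)/def2-SVP to ωB97M-V/def2-TZVP.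

How often such an estimate holds was counted on some computed cases of the class; for further cases it may hold less often.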